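What is on the page before anything is computed? The reaction as drawn is `CC(=O)OC[C:9](=[O:8])[CH2:6][Si:3](C)(C)C>>CC(=O)OC[C:9]([O:8][Si:3](C)(C)C)=[CH2:6]`. On the left, C9 carries the carbonyl oxygen O8 and an acetoxymethyl arm. Next to it sits C6, a methylene carbon that bears the trimethylsilyl group through Si3. On the right, Si3 sits on O8, and C6 is a terminal methylene end joined to C9. Which bonds have to change? Si3-C6 breaks, Si3-O8 forms, C9-O8 drops to a single bond and C6-C9 rises to a double bond.

As drawn, from left to right, this step is a 1,3-shift of a silyl group from carbon to oxygen.

What might one anticipate from these structures alone? The forecaster reasoned that the new silicon-oxygen bond would be stronger than the silicon-carbon bond it replaces. It expected the lost carbonyl double bond to cost less than that gain, and it concluded that the product should lie below the reactant. The forecaster argued that the small ring of the transition state and the partial breaking of a strong silicon-carbon bond should govern the barrier. It reasoned that the acetoxymethyl arm should place the barrier somewhat under that of an unactivated ketone.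

Those are expectations, so what has to be fixed before any number can speak to them? A barrier needs a kind of energy and a zero.

What follows is electronic energy at ωB97M-V/def2-TZVP on geometries from B3LYP-D3(BJ)/def2-SVP in the gas phase wherever nothing else is named, with each barrier counted from the reactant at its lowest located minimum.

How high is the saddle point, then? The climb comes out as a 33.7 kcal/mol barrier in electronic energy above the reactant at its lowest located minimum at ωB97M-V/def2-TZVP//B3LYP-D3(BJ)/def2-SVP in the gas phase. The blind forecast of 30.0 kcal/mol for the barrier in electronic energy above the reactant at its lowest located minimum at ωB97M-V/def2-TZVP//B3LYP-D3(BJ)/def2-SVP in the gas phase lies 3.7 kcal/mol under the calculated value.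

That is a bare electronic figure, and a sceptic asks what the vibrations do to it. With zero-point energy included, the calculation has a 32.5 kcal/mol barrier in electronic energy with zero-point energy above the reactant at its lowest located minimum at ωB97M-V/def2-TZVP//B3LYP-D3(BJ)/def2-SVP in the gas phase. Enthalpy comes next, with a 32.3 kcal/mol barrier in enthalpy above the reactant at its lowest located minimum at ωB97M-V/def2-TZVP//B3LYP-D3(BJ)/def2-SVP in the gas phase. The step to free energy brings a 32.5 kcal/mol barrier in free energy (harmonic, 1 atm) above the reactant at its lowest located minimum at ωB97M-V/def2-TZVP//B3LYP-D3(BJ)/def2-SVP in the gas phase.

Can the softest vibrations be trusted as harmonic? The treatment of low modes after Grimme gives each vibration an entropy between that of a harmonic oscillator and that of a free rotor, closer to the rotor the softer the vibration, while zero-point energy and enthalpy stay harmonic. That treatment yields a 32.8 kcal/mol barrier in free energy (low modes after Grimme, 1 atm) above the reactant at its lowest located minimum at ωB97M-V/def2-TZVP//B3LYP-D3(BJ)/def2-SVP in the gas phase.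

One choice remains open, the standard state. The harmonic count then stands at a 32.5 kcal/mol barrier in free energy (harmonic, 1 M) above the reactant at its lowest located minimum at ωB97M-V/def2-TZVP//B3LYP-D3(BJ)/def2-SVP in the gas phase. The count with Grimme's low modes stands at a 32.8 kcal/mol barrier in free energy (low modes after Grimme, 1 M) above the reactant at its lowest located minimum at ωB97M-V/def2-TZVP//B3LYP-D3(BJ)/def2-SVP in the gas phase.

From where should the climb be counted? So far every figure began at the reactant's lowest minimum, yet the path has a minimum of its own at its reactant end. The climb there is a 31.2 kcal/mol barrier in electronic energy above the minimum at the reactant end of the path at ωB97M-V/def2-TZVP//B3LYP-D3(BJ)/def2-SVP in the gas phase.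

Where does the step lead?

The path ends with a -10.0 kcal/mol reaction energy in electronic energy between the minima at the two ends of the path at ωB97M-V/def2-TZVP//B3LYP-D3(BJ)/def2-SVP in the gas phase. The same path shows a -7.3 kcal/mol reaction energy in electronic energy between the minima at the two ends of the path at B3LYP-D3(BJ)/def2-SVP in the gas phase. The two sides show a -7.3 kcal/mol reaction energy in electronic energy between the separate, relaxed molecules of the two sides at ωB97M-V/def2-TZVP//B3LYP-D3(BJ)/def2-SVP in the gas phase. The blind forecast of -12.0 kcal/mol for the reaction energy in electronic energy between the separate, relaxed molecules of the two sides at ωB97M-V/def2-TZVP//B3LYP-D3(BJ)/def2-SVP in the gas phase lies 4.7 kcal/mol under the calculated value.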